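Which groups sit at the reacting atoms? In `C[C:3](C)=[S+:7][O-:6]`, two methyl groups sit on C3. C3 is doubly bonded to S7, which bears a formal positive charge and is singly bonded to O6, the atom with the formal negative charge. In `C[C:9]#[C:4]c1ccccc1F`, the triple bond C9-C4 has a methyl group on C9. On C4 it has a phenyl ring, with fluorine on the ring carbon adjacent to the one bonded to C4.

What stands on the other side of the arrow? One neutral molecule, `C[C:3]1(C)[S:7][O:6][C:4](c2ccccc2F)=[C:9]1C`, which holds all the atoms of both reactants.

The step drawn here, read from left to right, is a 1,3-dipolar cycloaddition of a sulfine (a thiocarbonyl oxide) to an alkyne.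

Which bonds are new on the product side? Two bonds form. C3-C9 links the dimethyl-substituted carbon of the sulfine to the methyl-bearing carbon of the alkyne. O6-C4 links the oxygen to the aryl-bearing carbon.

Which bonds differ in their drawn order? C3-S7 drops to a single bond. C9-C4, triple in the alkyne, is drawn double in the product. The formal charges on S7 and O6 are gone.

What does the product ring look like? It has five atoms, in the order C3, S7, O6, C4, C9. Sulfur and oxygen are neighbours in it. C3 now has four single bonds, to its two methyl groups, to S7 and to C9. The methyl-bearing alkene carbon C9 is bonded to C3, and the aryl-bearing alkene carbon C4 is bonded to O6.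

Both levels are run on one set of geometries, from B3LYP-D3(BJ)/def2-SVP; the energies are electronic, in the gas phase; reaction energies are differences between the separate, relaxed molecules of the two sides. The reaction energy of this step is -54.7 kcal/mol at B3LYP-D3(BJ)/def2-SVP, -36.3 kcal/mol at B3LYP-D3(BJ)/def2-TZVP: the reaction energy shifts by +18.4 kcal/mol. Within the class, over 679 counted steps, the shift has its median at +19.0 kcal/mol; +17.7 kcal/mol to +20.7 kcal/mol holds eight of ten; among those counted, this step lies inside that span. With a further step of this class in hand, the class's rule gives that step's reaction energy at B3LYP-D3(BJ)/def2-TZVP as the one at B3LYP-D3(BJ)/def2-SVP plus 19.0 kcal/mol, with a margin of 1.7 kcal/mol (how far that span reaches from its median); such a margin covers the move from one level to the other and says nothing of the error left at the second. For this step the rule yields -54.7 kcal/mol plus 19.0 kcal/mol, that is -35.7 kcal/mol, against -36.3 kcal/mol at B3LYP-D3(BJ)/def2-TZVP; the two values lie 0.6 kcal/mol apart, inside the margin.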